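How close can someone get to the barrier and the transition state of this step with nothing but the drawn structures?

Start with what the forecaster could see, and what it could not. It saw the reaction as drawn, `O=C1CC[N+:7](=[CH2:2])[N-:9]1.C[CH:5]=[CH2:6]>>C[C@@H:5]1[N:9]2C(=O)CC[N:7]2[CH2:2][CH2:6]1`, and it was told which bonds change; it saw no number from the calculation. The step drawn here, read from left to right, is a 1,3-dipolar cycloaddition of an azomethine imine to an alkene. Partner A is `[CH2:2]=[N+:7]1CCC(=O)[N-:9]1`, which bears C2, N7 and N9, and partner B is `[CH2:6]=[CH:5]C`, which bears C5 and C6.

Read the drawing first. Partner A is a ring of five atoms with a carbonyl group. In that ring N7 carries the positive formal charge and the exocyclic methylene carbon C2, while N9 carries the negative charge and stands next to the carbonyl carbon. Partner B has a methyl group on C5, and C6 is its methylene end. C2-C6 forms and N9-C5 forms. C2-N7 drops to a single bond and C6-C5 drops to a single bond.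

From these structures the forecaster reasoned that C6 would be the electron-rich end of partner B and would attack the electrophilic carbon C2. It reasoned that N9 would be a weaker partner because its lone pair is shared with the carbonyl. It expected the methyl group on C5 to hold N9-C5 back. The forecaster expected C2-C6 to be noticeably shorter than N9-C5 at the transition state. The forecaster judged the dipole fairly reactive and partner B a modest partner, and it reasoned its way to a barrier from that pair of judgments. The forecaster concluded that both forming bonds should still be long at the transition state, and that the transition state should sit early on the path.

Now let us go to the calculation, and take the saddle point, the structure with a single imaginary frequency of 380i cm-1. Along the path the bonds change in one stage. The optimised structure has C2-C6 measuring 2.12 Å at the transition state. The forecast of 2.15 Å for C2-C6 turned out 0.03 Å too long, which counts as a hit. On the nitrogen side, the same structure shows N9-C5 measuring 2.37 Å. The forecast of 2.40 Å for N9-C5 turned out 0.03 Å too long, which counts as a hit. For scale, the path ends with C2-C6 measuring 1.54 Å at the product end of the path and N9-C5 measuring 1.46 Å.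

Lengths are one view of the bonding, and bond orders are another. By bond order is meant the Wiberg bond order in the IAO basis, by charge the IAO charge, at B3LYP-D3(BJ)/def2-SVP. The saddle point carries a C2-C6 bond order of 0.42 at the transition state and an N9-C5 bond order of 0.25. The two bonds drawn double in the reactants stand at a C2-N7 bond order of 1.36 and a C6-C5 bond order of 1.52. Expressed as progress, C2-C6 stands at 42% of its change in bond order, and N9-C5 stands at 26% of its change in bond order. On average the two forming bonds stand at 34% of their change in bond order. The calculation also assigns a synchronicity of 0.77 at the transition state. The blind forecast that the transition state would be early holds: the transition state is early.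

With the geometry in hand, the energies can come in. What follows is electronic energy at ωB97M-V/def2-TZVP on geometries from B3LYP-D3(BJ)/def2-SVP in the gas phase, with each barrier counted from the separated molecules, wherever nothing else is named. The transition state computed for this step is the endo one; the exo one lies lower in energy. Turning to the frontier orbitals, the gap from the HOMO of partner B to the LUMO of partner A at B3LYP-D3(BJ)/def2-SVP, 5.3 eV, is smaller than the gap from the HOMO of partner A to the LUMO of partner B at B3LYP-D3(BJ)/def2-SVP, 6.7 eV. Next comes the energy balance at the saddle point: the 13.9 kcal/mol of electronic energy to distort partner A, the 8.7 kcal/mol of electronic energy to distort partner B and the electronic interaction energy of -17.9 kcal/mol between them add up to the barrier of 4.7 kcal/mol in electronic energy above the separated molecules at B3LYP-D3(BJ)/def2-SVP in the gas phase. Over the whole step the calculation has a reaction energy that comes to -46.7 kcal/mol in electronic energy between the separate, relaxed molecules of the two sides at ωB97M-V/def2-TZVP//B3LYP-D3(BJ)/def2-SVP in the gas phase.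

Now to the height itself. One set of structures, the saddle point and the minima on both sides as optimised at B3LYP-D3(BJ)/def2-SVP, gives a barrier in electronic energy above the separated molecules in the gas phase of 4.7 kcal/mol at B3LYP-D3(BJ)/def2-SVP, 9.4 kcal/mol at B3LYP-D3(BJ)/def2-TZVP, 8.2 kcal/mol at M06-2X/6-311+G(d,p), 11.1 kcal/mol at ωB97X-D/def2-TZVP and 10.1 kcal/mol at ωB97M-V/def2-TZVP. The blind forecast of 14.0 kcal/mol for the barrier in electronic energy above the separated molecules at ωB97M-V/def2-TZVP//B3LYP-D3(BJ)/def2-SVP in the gas phase turned out 3.9 kcal/mol too high.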